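`C[N:5]=[N+:2]=[N-:7].CC(C)C[C:9]#[CH:3]`

Student: Which bonds change in this step, and how high is its barrier?

Tutor: The ring in which the bonds change has five atoms, N5, N2, N7, C9 and C3, and you can trace them in the drawing: `C[N:5]=[N+:2]=[N-:7].CC(C)C[C:9]#[CH:3]>>CC(C)C[c:9]1[n:7][n:2][n:5](C)[cH:3]1`. The step drawn here, read from left to right, is a 1,3-dipolar cycloaddition of an azide to an alkyne. To keep the two molecules apart, partner A is `C[N:5]=[N+:2]=[N-:7]`, which bears N2, N5 and N7, and partner B is `[CH:3]#[C:9]CC(C)C`, which bears C3 and C9. Now read the structures. Partner A is a chain of three nitrogens, N5, N2 and N7, and a methyl group sits on N5. Partner B has a triple bond between C3 and C9. C9 bears the isobutyl group and C3 bears a hydrogen. Two bonds form, N5-C3 and N7-C9, and these join the ends of the chain to the ends of the triple bond.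

That leaves several open questions. Do the two new bonds grow in step, or does one run ahead? How much of the old bonding survives at the saddle point? Does either partner hand electrons to the other? For the bonding, the charges are IAO charges and the bond orders are of Wiberg's kind, in the IAO basis, at B3LYP-D3(BJ)/def2-SVP.

Start with the geometry. The optimised saddle point, which has a single imaginary frequency of 409i cm-1, places N5-C3 at 2.18 Å and N7-C9 at 2.20 Å at the transition state. Its forming bonds carry a bond order of 0.28 for N5-C3 and a bond order of 0.29 for N7-C9. In terms of progress, the two forming bonds have made 22% of their change in bond order on average, and the transition state is early. On the question of timing, along the path N5-C3 and N7-C9 change together, with a synchronicity of 0.98 at the transition state. Along the whole route, the path has a single stage.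

What of the bonds already present? The same structure holds a bond order of 1.46 for N5-N2 at the transition state, a bond order of 2.11 for N2-N7 and a bond order of 2.54 for C3-C9.

Next, the electrons. Each side of the saddle point can be weighed as a whole, and there we find a net charge of -0.01 e on partner A at the transition state and a net charge of 0.01 e on partner B at the transition state.

Beyond the saddle point the ring closes, with an N5-C3 distance of 1.36 Å at the product end of the path and an N7-C9 distance of 1.37 Å.

Now for the energies. Keep one convention in mind: unless something else is named, barriers are counted from the complex of the two partners and given in electronic energy, in the gas phase, at ωB97X-D/def2-TZVP//B3LYP-D3(BJ)/def2-SVP. The climb to the saddle point comes out as a 25.8 kcal/mol barrier in electronic energy above the complex of the two partners at ωB97X-D/def2-TZVP//B3LYP-D3(BJ)/def2-SVP in the gas phase. The step as a whole ends with a reaction energy that comes to -70.4 kcal/mol in electronic energy between the minima at the two ends of the path at ωB97X-D/def2-TZVP//B3LYP-D3(BJ)/def2-SVP in the gas phase.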